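`Br[C:3]#[N+:9][O-:1].CC(C)/[CH:8]=[CH:7]/[N+](=O)[O-]`

I start with the bonds. C3-C8 forms. O1-C7 forms. Those are the two new bonds, and nothing is drawn as breaking outright. C3-N9 is drawn triple in the reactant and drops to a double bond. C8-C7 is drawn double in the alkene and drops to a single bond. O1-N9 is drawn single on both sides, and I leave it alone.

Now the molecules. One is `Br[C:3]#[N+:9][O-:1]`: bromine on C3, then N9 with a formal positive charge, then O1 with a formal negative charge. The other is `CC(C)/[CH:8]=[CH:7]/[N+](=O)[O-]`: an isopropyl group on C8, a nitro group on C7. I join the ends. C3 goes to the carbon with the isopropyl group, and O1 goes to the carbon with the nitro group. The result is `CC(C)[C@@H:8]1[C:3](Br)=[N:9][O:1][C@H:7]1[N+](=O)[O-]`, and I check it: C8, C3, N9, O1, C7, back to C8. The ring closes, with bromine still on C3.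

At the saddle point the reacting atoms form a ring of five atoms. That saddle point and the minima on both sides were optimised at B3LYP-D3(BJ)/def2-SVP. Every other level I look at is a single point on those geometries.

What is open? How high is the barrier at the geometry's own level? What do the remaining levels make of the same saddle point? By how much does each differ from the starting value?

I need a convention before any energy: the level is B3LYP-D3(BJ)/def2-SVP in the gas phase and the energies are given in electronic energy, unless something else is named; a barrier is counted from the separated molecules.

I take all the barriers in one go, level by level: on the geometries optimised at B3LYP-D3(BJ)/def2-SVP, the saddle point's and those of the minima on both sides, the barrier in electronic energy above the separated molecules in the gas phase comes to 4.5 kcal/mol at B3LYP-D3(BJ)/def2-SVP, 8.5 kcal/mol at M06-2X/6-31G(d), 5.1 kcal/mol at PBE0-D3(BJ)/def2-SVP, 7.4 kcal/mol at PBE0-D3(BJ)/def2-TZVP, 9.7 kcal/mol at ωB97M-V/def2-TZVP and 12.2 kcal/mol at ωB97X-D/def2-TZVP.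

Next, the reaction energies. For the geometry's own level the calculation finds a -50.2 kcal/mol reaction energy in electronic energy between the separate, relaxed molecules of the two sides at B3LYP-D3(BJ)/def2-SVP in the gas phase. Then comes a -61.4 kcal/mol reaction energy in electronic energy between the separate, relaxed molecules of the two sides at M06-2X/6-31G(d)//B3LYP-D3(BJ)/def2-SVP in the gas phase. I go on to a -56.5 kcal/mol reaction energy in electronic energy between the separate, relaxed molecules of the two sides at PBE0-D3(BJ)/def2-SVP//B3LYP-D3(BJ)/def2-SVP in the gas phase. Its partner is a -53.8 kcal/mol reaction energy in electronic energy between the separate, relaxed molecules of the two sides at PBE0-D3(BJ)/def2-TZVP//B3LYP-D3(BJ)/def2-SVP in the gas phase. After that I note a -57.8 kcal/mol reaction energy in electronic energy between the separate, relaxed molecules of the two sides at ωB97M-V/def2-TZVP//B3LYP-D3(BJ)/def2-SVP in the gas phase. The list ends with a -52.1 kcal/mol reaction energy in electronic energy between the separate, relaxed molecules of the two sides at ωB97X-D/def2-TZVP//B3LYP-D3(BJ)/def2-SVP in the gas phase.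

Now the shifts of the barrier, in the same order of levels. In electronic energy in the gas phase, the change from B3LYP-D3(BJ)/def2-SVP to M06-2X/6-31G(d)//B3LYP-D3(BJ)/def2-SVP raises the barrier, counted from the separated molecules, by 4.0 kcal/mol. In electronic energy in the gas phase, the change from B3LYP-D3(BJ)/def2-SVP to PBE0-D3(BJ)/def2-SVP//B3LYP-D3(BJ)/def2-SVP moves the barrier, counted from the separated molecules, by 0.6 kcal/mol, which counts as about the same. In electronic energy in the gas phase, the change from B3LYP-D3(BJ)/def2-SVP to PBE0-D3(BJ)/def2-TZVP//B3LYP-D3(BJ)/def2-SVP raises the barrier, counted from the separated molecules, by 2.9 kcal/mol. In electronic energy in the gas phase, the change from B3LYP-D3(BJ)/def2-SVP to ωB97M-V/def2-TZVP//B3LYP-D3(BJ)/def2-SVP raises the barrier, counted from the separated molecules, by 5.2 kcal/mol. In electronic energy in the gas phase, the change from B3LYP-D3(BJ)/def2-SVP to ωB97X-D/def2-TZVP//B3LYP-D3(BJ)/def2-SVP raises the barrier, counted from the separated molecules, by 7.7 kcal/mol.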